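Two ends of an azide, two carbons of one double bond: does the calculation separate the two possible pairings at all?

Start with the partners, `Fc1c(F)c(F)c([N:2]=[N+:8]=[N-:9])c(F)c1F` and `C=CC(=O)[CH:6]=[CH2:4]`. Reading the azide: N2 carries the pentafluorophenyl ring, N8 stands in the middle of the chain with a formal plus charge, and N9 is the bare terminal nitrogen with a formal minus charge. Reading the ketone: two vinyl arms hang on one carbonyl carbon, and only one arm reacts. In that arm C6 is the carbon bonded to the carbonyl carbon and C4 is the methylene end. The other arm and the carbonyl group come through untouched. The path names come straight from these atoms: C6 is the substituted carbon, N2 the substituted nitrogen, N9 the terminal nitrogen. Each end of the azide has to bond to one carbon of the arm, and that leaves two pairings.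

One pairing is `Fc1c(F)c(F)c([N:2]=[N+:8]=[N-:9])c(F)c1F.C=CC(=O)[CH:6]=[CH2:4]>>C=CC(=O)[C@@H:6]1[N:9]=[N:8][N:2](c2c(F)c(F)c(F)c(F)c2F)[CH2:4]1`. Here N2-C4 forms and N9-C6 forms: this is the substituted carbon at terminal nitrogen path. The drawn product has the aryl nitrogen N2 on the methylene carbon C4, and C6 with its carbonyl group on N9.

The other pairing is `Fc1c(F)c(F)c([N:2]=[N+:8]=[N-:9])c(F)c1F.C=CC(=O)[CH:6]=[CH2:4]>>C=CC(=O)[C@H:6]1[N:2](c2c(F)c(F)c(F)c(F)c2F)[N:8]=[N:9][CH2:4]1`. Here N2-C6 forms and N9-C4 forms: this is the substituted carbon at substituted nitrogen path. Now the aryl nitrogen N2 and the carbonyl group share C6 as neighbours, and N9 goes to the methylene carbon C4.

Either product holds a five-membered ring of three nitrogens and two carbons. In both drawn products C4-C6 drops to a single bond and N2-N8 drops to a single bond, with N8 and N9 joined by the double bond. So the atoms of the ring are the same on both paths, and only the pairing differs.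

A note for later: the bond orders are of Wiberg's kind, in the IAO basis, at B3LYP-D3(BJ)/def2-SVP. What is open: how far have the new bonds come at each transition state, how high is each barrier, and do the two paths differ enough to name one?

Follow the substituted carbon at terminal nitrogen path to its transition state. The reacting atoms stand there in a ring of five, s-cis: the non-reacting carbonyl group on C6 has its oxygen on the same side of its bond to C6 as C4-C6. What has happened to N2-C4 and N9-C6 at this point? N2-C4 has made 39% of its change in bond order at the transition state of the substituted carbon at terminal nitrogen path, while N9-C6 has made 32% of its change in bond order. On average the two forming bonds stand at 36% of their change in bond order.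

Now the substituted carbon at substituted nitrogen path. Its transition state also has a ring of five reacting atoms and is also s-cis, the oxygen of the carbonyl group on C6 lying on the same side of its bond to C6 as C6-C4. The bonds to ask about this time are N2-C6 and N9-C4. N2-C6 has made 29% of its change in bond order at the transition state of the substituted carbon at substituted nitrogen path, while N9-C4 has made 46% of its change in bond order. On average the two forming bonds stand at 38% of their change in bond order.

Energies next. Unless the sentence names something else, read every energy as electronic energy at ωB97M-V/def2-TZVP on geometries from B3LYP-D3(BJ)/def2-SVP in the gas phase and every barrier as measured from the separated molecules. Each path has its barrier, and the barrier in electronic energy above the separated molecules at ωB97M-V/def2-TZVP//B3LYP-D3(BJ)/def2-SVP in the gas phase on the substituted carbon at substituted nitrogen path, 13.3 kcal/mol, and that on the substituted carbon at terminal nitrogen path, 13.4 kcal/mol, are about the same. Put as one gap, the barrier in electronic energy above the separated molecules at ωB97M-V/def2-TZVP//B3LYP-D3(BJ)/def2-SVP in the gas phase of the substituted carbon at terminal nitrogen path and that of the substituted carbon at substituted nitrogen path lie 0.1 kcal/mol apart, which counts as about the same. The verdict on the fork: the substituted carbon at substituted nitrogen path and the substituted carbon at terminal nitrogen path lie too close to name a winner.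

Then the two transition states side by side, one question at a time. Where do the forming bonds stand on the mean? The mean share of their change in bond order that the two forming bonds have made at the transition state of the substituted carbon at substituted nitrogen path, 38%, and that at the transition state of the substituted carbon at terminal nitrogen path, 36%, are about the same. Where on the path do the saddle points lie? The transition state is early in both paths. How evenly do the two new bonds form? The synchronicity at the transition state of the substituted carbon at terminal nitrogen path, 0.91, is larger than that at the transition state of the substituted carbon at substituted nitrogen path, 0.78.

And the two products? The reaction energy in electronic energy between the separate, relaxed molecules of the two sides at ωB97M-V/def2-TZVP//B3LYP-D3(BJ)/def2-SVP in the gas phase on the substituted carbon at substituted nitrogen path, -28.3 kcal/mol, is higher than that on the substituted carbon at terminal nitrogen path, -29.8 kcal/mol.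

Last, the two barriers on the level that supplied the geometries: the barrier in electronic energy above the separated molecules at B3LYP-D3(BJ)/def2-SVP in the gas phase on the substituted carbon at substituted nitrogen path, 6.9 kcal/mol, and that on the substituted carbon at terminal nitrogen path, 7.8 kcal/mol, are about the same.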